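`CC(=O)/[CH:2]=[N+:1](/C)[O-:4].CO[C:7]#[CH:8]`

One group separates the two alkynes: the methoxy member carries a methoxy group on C7, `CO[C:7]#[CH:8]`, and the bromo member carries a bromo group on that same carbon, `Br[C:7]#[CH:8]`. Both meet the same partner, `CC(=O)/[CH:2]=[N+:1](/C)[O-:4]`, and for the methoxy member the reaction as drawn is `CC(=O)/[CH:2]=[N+:1](/C)[O-:4].CO[C:7]#[CH:8]>>CO[C:7]1=[CH:8][O:4][N:1](C)[C@@H:2]1C(C)=O`.

What can the drawing alone establish? C2-C7 and O4-C8 are the two new bonds, and the product holds a five-membered ring. C7 gains a bond to C2. The varied group therefore stands directly on an atom that gains a bond, and C8, the other alkyne carbon, carries a hydrogen in both members.

The drawing leaves the real questions open. Does a change on C7 touch the barrier at all, and in which direction? Does it reach the bond at C7, the bond at C8, both or neither? Does it reach the energy of the product? Answering any of these takes a calculation, and energies need a stated convention: the setting, unless another is named: electronic energy, ωB97M-V/def2-TZVP//B3LYP-D3(BJ)/def2-SVP, the gas phase, with a barrier measured from the separated molecules.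

Start with the barrier, the number everything else hangs on. Going from the methoxy member to the bromo member lowers the barrier in electronic energy above the separated molecules at ωB97M-V/def2-TZVP//B3LYP-D3(BJ)/def2-SVP in the gas phase by 1.1 kcal/mol, from 13.6 kcal/mol to 12.5 kcal/mol.

One energy difference gives no view of the atoms, so each transition state has to be inspected in turn. In each one the reacting atoms form a ring of five atoms, and the carbonyl group on C2 is s-trans. Progress along a bond needs a defined measure: bond orders are Wiberg bond orders in the IAO basis, at B3LYP-D3(BJ)/def2-SVP.

The varied group stands on C7. The bond to ask about next is therefore C2-C7, and then O4-C8. How do the two compare in the methoxy member? C2-C7 and O4-C8 are about equally far along at the transition state of the methoxy member. And in the bromo member? At the transition state of the bromo member, O4-C8 and C2-C7 are about equally far along.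

A sceptic still wants the members set directly against each other, bond by bond: the two members are about the same in the mean share of their change in bond order that the two forming bonds have made, the share of its change in bond order that C2-C7 has made, the share of its change in bond order that O4-C8 has made and the synchronicity, all at the transition state. Where on the path do these saddle points lie? The transition state is early in both members.

What remains to be checked is where the step ends: the reaction energy in electronic energy between the separate, relaxed molecules of the two sides at ωB97M-V/def2-TZVP//B3LYP-D3(BJ)/def2-SVP in the gas phase for the methoxy member, -52.9 kcal/mol, and that for the bromo member, -52.8 kcal/mol, are about the same.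

Last, does the barrier gap hang on the level of theory used? Here is the same pair at the level of the geometries: the barrier in electronic energy above the separated molecules at B3LYP-D3(BJ)/def2-SVP in the gas phase for the methoxy member, 9.9 kcal/mol, is higher than that for the bromo member, 8.6 kcal/mol.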